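`C[N-:5][N+:6]#[C:1]C(F)(F)F.C[C:9]#[C:7]Br>>C[n:5]1[n:6][c:1](C(F)(F)F)[c:7](Br)[c:9]1C`

`CC[C:1]#[N+:6][N-:5]C.C[C:9]#[C:7]Br>>CC[c:1]1[n:6][n:5](C)[c:9](C)[c:7]1Br`

The two reactions shown share their class: either one, taken from left to right as drawn, is a 1,3-dipolar cycloaddition of a nitrile imine to an alkyne.

One change separates the two: the trifluoromethyl member has a trifluoromethyl group on C1, and the ethyl member has an ethyl group there. Everything else in the drawings carries the same labels, so one account does for both.

Left-hand side: two molecules. The nitrile imine is an open chain of C1, N6 and N5, with a triple bond between C1 and N6, a positive charge on N6, and a negative charge and a methyl group on N5. The alkyne has its triple bond between C7 and C9, with bromine on C7 and a methyl group on C9.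

Right-hand side: one molecule, a five-membered ring running N5, N6, C1, C7, C9, with no formal charges. Two bonds are new: C1-C7 and N5-C9. No atom pair comes apart, but the two triple bonds are gone: C1-N6 and C7-C9 are drawn as ring bonds on the right.

Now the varied group. On the left it is bonded directly to C1, an atom whose bonds change. On the right it is on C1 again, now a ring carbon between N6 and C7.

The four numbers rest on the structures optimised at B3LYP-D3(BJ)/def2-SVP; for both members the reaction energy is taken between the separate, relaxed molecules of the two sides, right-hand side less left-hand side; the reaction energies compared are electronic ones, for the gas phase; lower means further towards the negative; at 1.0 kcal/mol or less apart, two reaction energies are too close to call.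

The trifluoromethyl member's reaction energy at B3LYP-D3(BJ)/def2-SVP amounts to -118.3 kcal/mol, the ethyl member's to -115.9 kcal/mol, so that the trifluoromethyl member lies 2.4 kcal/mol lower.

At B3LYP-D3(BJ)/def2-TZVP the reaction energy of the trifluoromethyl member is -109.7 kcal/mol and that of the ethyl member -108.0 kcal/mol: a difference of 1.7 kcal/mol, and the trifluoromethyl member lies lower.

The difference, the ethyl member's reaction energy less the trifluoromethyl member's, is itself a reaction energy: that of a formal exchange, the ethyl member's reaction run forwards and the trifluoromethyl member's run backwards.

Putting B3LYP-D3(BJ)/def2-TZVP in place of B3LYP-D3(BJ)/def2-SVP shifts the trifluoromethyl member's reaction energy by +8.6 kcal/mol and the ethyl member's by +7.9 kcal/mol; the difference between the two changes by 0.7 kcal/mol, from +2.4 kcal/mol to +1.7 kcal/mol.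

In this class, where 114 pairs of 136 reactions are counted, a reaction energy shifts by 8.6 kcal/mol in the median, a difference by 0.5 kcal/mol (sizes only); eight in ten differences change by 0.9 kcal/mol at most; of 87 pairs with a lower member at B3LYP-D3(BJ)/def2-SVP, that member is still the lower at B3LYP-D3(BJ)/def2-TZVP in 85, the other one in none, and the call is too close in 2; this pair is part of that count.

In the case of one more pair from this class, the difference at B3LYP-D3(BJ)/def2-SVP serves as the estimate at B3LYP-D3(BJ)/def2-TZVP, to within 0.9 kcal/mol eight times out of ten; the lower member stays the lower in 85 of 87 pairs that can be ranked; for a single reaction energy the median shift is 8.6 kcal/mol, two times the difference's 0.5 kcal/mol or more; the 0.9 kcal/mol reflects how the differences scatter, not how accurate either level is.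

This pair: a change of 0.7 kcal/mol in the difference, within the 0.9 kcal/mol that covers eight pairs in ten; and the trifluoromethyl member keeps the lower reaction energy from B3LYP-D3(BJ)/def2-SVP to B3LYP-D3(BJ)/def2-TZVP.

How often such an estimate holds was counted on some computed cases of the class; for further cases it may hold less often.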